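`N#CC/[N:1]=[CH:2]/[C:5](C(F)(F)F)=[N+:7]=[N-:3]`

A: Start with the groups. N1 carries a methylene that bears the cyano group, and N1 is double-bonded to C2, which holds one hydrogen. C2 is joined to C5. C5 carries the trifluoromethyl group and the diazo unit, with N7 in the middle of that unit and N3 at its end. Here is the step: `N#CC/[N:1]=[CH:2]/[C:5](C(F)(F)F)=[N+:7]=[N-:3]>>N#CC[n:1]1[cH:2][c:5](C(F)(F)F)[n:7][n:3]1`. As drawn, from left to right, this step is a ring closure of an alpha-diazoimine to a 1,2,3-triazole.

B: Which bonds have to change?

A: N1-N3 forms and closes the ring. The product is a five-membered ring of N1, C2, C5, N7 and N3. In that ring written with localised bonds, N1-C2 and C5-N7 each drop to a single bond and C2-C5 rises to a double bond.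

B: Where do the structures come from?

A: The saddle point and the minima on both sides were optimised at B3LYP-D3(BJ)/def2-SVP. Each of the other levels is a single point on those geometries.

B: Two questions stay open, then. How high is the barrier to closing N1-N3 at each level? And how far does that number differ from level to level?

A: Take the differences first. What follows is electronic energy at B3LYP-D3(BJ)/def2-SVP in the gas phase, with each barrier counted from the reactant at its lowest located minimum, wherever nothing else is named.

B: What does PBE0-D3(BJ)/def2-SVP do to the barrier?

A: Set against B3LYP-D3(BJ)/def2-SVP, PBE0-D3(BJ)/def2-SVP//B3LYP-D3(BJ)/def2-SVP moves the barrier, counted from the reactant at its lowest located minimum, by 0.1 kcal/mol: the two values count as about the same; both barriers are in electronic energy in the gas phase.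

B: And ωB97M-V/def2-TZVP?

A: Set against B3LYP-D3(BJ)/def2-SVP, ωB97M-V/def2-TZVP//B3LYP-D3(BJ)/def2-SVP raises the barrier, counted from the reactant at its lowest located minimum, by 2.2 kcal/mol; both barriers are in electronic energy in the gas phase.

B: Then ωB97X-D/6-311+G(d,p).

A: Set against B3LYP-D3(BJ)/def2-SVP, ωB97X-D/6-311+G(d,p)//B3LYP-D3(BJ)/def2-SVP raises the barrier, counted from the reactant at its lowest located minimum, by 2.1 kcal/mol; both barriers are in electronic energy in the gas phase.

B: Now the barriers themselves, in that order, starting from the level of the geometries.

A: The calculation gives the ring closure a barrier of 7.7 kcal/mol in electronic energy above the reactant at its lowest located minimum at B3LYP-D3(BJ)/def2-SVP in the gas phase. Next in the order stands a barrier of 7.8 kcal/mol in electronic energy above the reactant at its lowest located minimum at PBE0-D3(BJ)/def2-SVP//B3LYP-D3(BJ)/def2-SVP in the gas phase. Then comes a barrier of 9.9 kcal/mol in electronic energy above the reactant at its lowest located minimum at ωB97M-V/def2-TZVP//B3LYP-D3(BJ)/def2-SVP in the gas phase. The list closes with a barrier of 9.8 kcal/mol in electronic energy above the reactant at its lowest located minimum at ωB97X-D/6-311+G(d,p)//B3LYP-D3(BJ)/def2-SVP in the gas phase.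

B: And the energy of the whole step, from `N#CC/N=C/C(=[N+]=[N-])C(F)(F)F` to `N#CCn1cc(C(F)(F)F)nn1`?

A: The ring closure has a reaction energy that comes to -18.1 kcal/mol in electronic energy between the reactant and the product, each at its lowest located minimum at B3LYP-D3(BJ)/def2-SVP in the gas phase. Next in the order stands a reaction energy that comes to -23.8 kcal/mol in electronic energy between the reactant and the product, each at its lowest located minimum at PBE0-D3(BJ)/def2-SVP//B3LYP-D3(BJ)/def2-SVP in the gas phase. Then comes a reaction energy that comes to -21.3 kcal/mol in electronic energy between the reactant and the product, each at its lowest located minimum at ωB97M-V/def2-TZVP//B3LYP-D3(BJ)/def2-SVP in the gas phase. The list closes with a reaction energy that comes to -21.3 kcal/mol in electronic energy between the reactant and the product, each at its lowest located minimum at ωB97X-D/6-311+G(d,p)//B3LYP-D3(BJ)/def2-SVP in the gas phase.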